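Study notes, for later. The first reaction as drawn: `NN/[N:7]=[CH:11]/O>>[H]/[O+]=[C-:11]\[NH:7]NN`. The second reaction as drawn: `C[C:8](C)(/[N:6]=[N:13]\[N:2]=[CH2:5])[CH3:12]>>C[C:8](C)=[N+:6]=[N:13][N:2]([CH2-:5])[CH3:12]`.

Reminder to self: read each drawing atom by atom, and only then turn to anything computed.

Start with the first reaction. What goes in is `NN/[N:7]=[CH:11]/O`, a chain of three nitrogens in a row with an amino group at one end and a carbon at the other. Walking along it, the amino nitrogen and the middle nitrogen carry hydrogens, and N7 carries none. N7 is joined to C11 by a double bond. C11 holds a hydroxyl group and H11. No atom in the starting drawing bears a formal charge.

What changes is one shift of one atom. N7-H11 forms and C11-H11 breaks: H11 goes from C11 onto N7, the atom bonded to C11. The hydroxyl oxygen keeps its hydrogen and the amino end stays as drawn. At the end of the arrow C11 bears no hydrogen at all. C11 now carries a formal minus charge and a double bond to an oxygen with a formal plus charge. N7 now has three single bonds, to C11, to the middle nitrogen and to the former H11. New at the end, then: a nitrogen-hydrogen bond on N7 and a pair of formal charges on neighbouring atoms. The calculation traces the whole shift, from the uncharged chain to the charged product.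

Each barrier is counted from the minimum at the reactant end of the path; all stand at ωB97M-V/def2-TZVP on geometries from B3LYP-D3(BJ)/def2-SVP in the gas phase. A frequency calculation at B3LYP-D3(BJ)/def2-SVP gives the zero-point and thermal terms; the temperature is 298.15 K. For the first reaction, in kcal/mol: 71.3 in electronic energy, 67.9 with zero-point energy, 67.7 as an enthalpy, 68.1 as a free energy (harmonic, 1 atm), 68.0 as a free energy (low modes after Grimme, 1 M).

Now the second reaction. Its chain also holds three nitrogens in a row, but it runs from C8 to C5. C8 is a carbon carrying N6 and three methyl groups, and C12 is one of those methyls. N6 is double-bonded to N13, N13 is single-bonded to N2, and N2 is double-bonded to C5, the methylene end. Every hydrogen in the drawing sits on carbon: on the methyl groups and on C5. None of the nitrogens holds one.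

What changes here is the move of a whole methyl group. C12-N2 forms and C8-C12 breaks: C12 goes from C8 to N2, which stands three bonds along the chain from C8. C5-N2 drops to a single bond, and C5 ends with a formal minus charge. C8-N6 rises to a double bond, and N6 ends with a formal plus charge. C8 keeps its other two methyl groups, N2 ends bonded to C5, C12 and N13, and the hydrogens all stay on their carbons.

Beside the first reaction, some things repeat: both chains hold three nitrogens in a row, and both products show a pair of formal charges absent from the reactants. Other things part: the first reaction moves a hydrogen, the second reaction a methyl carbon with its hydrogens. The first reaction's shift joins two bonded atoms, the second reaction's joins atoms three bonds apart. An oxygen stands in the first reaction's chain and nowhere in the second reaction's drawing; the second reaction has a carbon bearing three methyl groups, the first reaction nothing of the kind.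

From electronic energy to free energy, the second reaction's barrier in kcal/mol reads 71.5 (electronic energy), 69.6 (zero-point energy added), 69.5 (enthalpy), 70.2 (free energy, harmonic, 1 atm), 69.8 (free energy, low modes after Grimme, 1 M).

A move of the standard state from 1 atm to 1 M changes neither free-energy barrier: one species goes in and one saddle point comes out in each reaction. The low modes' treatment after Grimme moves the first reaction's barrier by about 0.0 and the second's by about -0.4 kcal/mol in the last step, apart from the standard state.

Back at the two drawings, read side by side: in the first reaction a hydrogen is among the atoms whose bonds form or break, in the second reaction none is; both start from one molecule and end as one; the two are paired because their electronic barriers lie within 5.0 kcal/mol, their heavy atoms within three, they share no molecule and are not of one class.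

In electronic energy the two barriers lie within 1.0 kcal/mol of each other; in free energy (low modes after Grimme, 1 M) the second reaction's is the higher by 1.8 kcal/mol. Zero-point energy gives -1.5, the step to enthalpy -0.1, the step to free energy -0.3 and the last step +0.3 kcal/mol to the first reaction's barrier less the second's: in sum -1.6 kcal/mol, from -0.2 kcal/mol in electronic energy to -1.8 kcal/mol in free energy (low modes after Grimme, 1 M); a plus raises the first reaction's barrier against the second's. Of the four steps zero-point energy moves the gap most; that step leads in 74 of every 100 pairs of this kind (a hydrogen at the changing bonds in one reaction alone; both from one molecule to one) chosen as this one is, computed alike, in which one step leads at all. Adding zero-point energy moves the first reaction's barrier by -3.4 and the second reaction's by -1.9 kcal/mol: the first reaction's step is the lower.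

C11-H11 breaks at the carbon end of the three-nitrogen chain, on the atom that also carries the hydroxyl group.

Counted off the drawings, the first reaction has five bonds to hydrogen at its start and the second eleven. The first reaction has five modes above 2,500 cm-1 in the reactant and four at the saddle point; the second has eleven and eleven; in both the first count equals the number of bonds to hydrogen atoms; the first reaction has one such mode fewer at its saddle point and one bond to hydrogen that breaks, C11-H11; the second reaction has none fewer and none that breaks. Of the two zero-point steps the modes above 2,500 cm-1 give -4.8 in the first reaction and +0.3 kcal/mol in the second, the lower in the first reaction; all other modes together give +1.4 in the first and -2.2 kcal/mol in the second. The zero-point step is the lower where a hydrogen is among the atoms whose bonds form or break, as in 79 of 100 pairs of this kind; here every pair of the kind is counted, whichever step leads, and only the two zero-point steps are compared. The modes above 2,500 cm-1 are the stretches of the bonds to hydrogen; in the first reaction the hydrogen whose bond breaks has no such stretch at the saddle point, and that stretch's zero-point energy comes off the barrier; the modes above 2,500 cm-1 put 5.1 kcal/mol between the two zero-point steps, and all other modes together close 3.6 kcal/mol of that gap again.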